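Two new bonds have to be made in `O=C1CC[N+:2](=[CH2:8])[N-:1]1.C/[CH:7]=[CH:9]/C=O>>C[C@@H:7]1[CH2:8][N:2]2CCC(=O)[N:1]2[C@H:9]1C=O`: C8-C7 and N1-C9. The double bond C8-N2 drops to a single bond, and the double bond C7-C9 drops to a single bond. In `[CH2:8]=[N+:2]1CCC(=O)[N-:1]1`, N1 carries the formal negative charge and N2 the formal positive charge, both within a five-membered ring. In the alkene `C/[CH:7]=[CH:9]/C=O`, C7 bears the methyl group and C9 the formyl group. In the product, N1, N2, C8, C7 and C9 make up a new five-membered ring. The step drawn here, read from left to right, is a 1,3-dipolar cycloaddition of an azomethine imine to an alkene.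

The saddle point and the minima on both sides were optimised at B3LYP-D3(BJ)/def2-SVP, and every other level named below is a single point on those structures. The transition state is exo, with formyl as the reference group, and s-cis. How high is the barrier, what is the reaction energy, and how far do these two numbers differ from level to level?

Here the level is B3LYP-D3(BJ)/def2-SVP in the gas phase, energies are told in electronic energy and a barrier is measured from the separated molecules, save where something else is named. For this step the calculation gives a 2.8 kcal/mol barrier in electronic energy above the separated molecules at B3LYP-D3(BJ)/def2-SVP in the gas phase. The reaction has a reaction energy of -37.6 kcal/mol in electronic energy between the separate, relaxed molecules of the two sides at B3LYP-D3(BJ)/def2-SVP in the gas phase.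

What happens when the basis set alone is exchanged? The first single point is B3LYP-D3(BJ)/def2-TZVP, which keeps the functional of the geometry. Here the step has an 8.7 kcal/mol barrier in electronic energy above the separated molecules at B3LYP-D3(BJ)/def2-TZVP//B3LYP-D3(BJ)/def2-SVP in the gas phase. The reaction shows a reaction energy of -28.7 kcal/mol in electronic energy between the separate, relaxed molecules of the two sides at B3LYP-D3(BJ)/def2-TZVP//B3LYP-D3(BJ)/def2-SVP in the gas phase. With B3LYP-D3(BJ)/def2-SVP as the reference, B3LYP-D3(BJ)/def2-TZVP//B3LYP-D3(BJ)/def2-SVP gives a barrier, counted from the separated molecules, that is 5.9 kcal/mol higher, in electronic energy in the gas phase.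

Next comes another functional with that basis set, M06-2X/def2-TZVP. The step carries a 9.7 kcal/mol barrier in electronic energy above the separated molecules at M06-2X/def2-TZVP//B3LYP-D3(BJ)/def2-SVP in the gas phase. For the reaction, the calculation yields a reaction energy of -37.4 kcal/mol in electronic energy between the separate, relaxed molecules of the two sides at M06-2X/def2-TZVP//B3LYP-D3(BJ)/def2-SVP in the gas phase. With B3LYP-D3(BJ)/def2-SVP as the reference, M06-2X/def2-TZVP//B3LYP-D3(BJ)/def2-SVP gives a barrier, counted from the separated molecules, that is 6.9 kcal/mol higher, in electronic energy in the gas phase.

A third functional with that basis set is PBE0-D3(BJ)/def2-TZVP. The step now shows a 5.8 kcal/mol barrier in electronic energy above the separated molecules at PBE0-D3(BJ)/def2-TZVP//B3LYP-D3(BJ)/def2-SVP in the gas phase. The reaction has a reaction energy of -39.2 kcal/mol in electronic energy between the separate, relaxed molecules of the two sides at PBE0-D3(BJ)/def2-TZVP//B3LYP-D3(BJ)/def2-SVP in the gas phase. With B3LYP-D3(BJ)/def2-SVP as the reference, PBE0-D3(BJ)/def2-TZVP//B3LYP-D3(BJ)/def2-SVP gives a barrier, counted from the separated molecules, that is 3.0 kcal/mol higher, in electronic energy in the gas phase.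

The remaining level, PBE0-D3(BJ)/def2-SVP, returns to the basis set of the geometry with the new functional. The reaction there has a reaction energy of -46.7 kcal/mol in electronic energy between the separate, relaxed molecules of the two sides at PBE0-D3(BJ)/def2-SVP//B3LYP-D3(BJ)/def2-SVP in the gas phase. With B3LYP-D3(BJ)/def2-SVP as the reference, PBE0-D3(BJ)/def2-SVP//B3LYP-D3(BJ)/def2-SVP gives a barrier, counted from the separated molecules, that is 2.0 kcal/mol lower, in electronic energy in the gas phase. The step has a 0.8 kcal/mol barrier in electronic energy above the separated molecules at PBE0-D3(BJ)/def2-SVP//B3LYP-D3(BJ)/def2-SVP in the gas phase. Beside it stands a 9.7 kcal/mol barrier in electronic energy above the complex of the two partners at PBE0-D3(BJ)/def2-SVP//B3LYP-D3(BJ)/def2-SVP in the gas phase. One caution: in a basis of this size each partner borrows the other's basis functions once the two are close, which lowers the complex and the transition state by a few kcal/mol against the separated molecules (basis-set superposition).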